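Read the bonds off the drawing, `C/[N:8]=[N+:9](\C)[N-:1]C(=O)CC#N.Cl[C:4]#[CH:3]>>C[N:8]1[N:9](C)[N:1](C(=O)CC#N)[C:4](Cl)=[CH:3]1`: N8-C3 and N1-C4 have to be made, and no pair of bonded atoms has to be parted outright.

The step drawn here, read from left to right, is a 1,3-dipolar cycloaddition of an azimine to an alkyne.

The first molecule on the left is an open chain of three nitrogens, with a formal positive charge on the middle atom, N9, and a formal negative charge on N1. N8 is joined to N9 by a double bond and carries a methyl group. N9 carries a second methyl group. N1 bears a cyanoacetyl group: a carbonyl joined to a methylene that ends in the cyano group. The partner is chloroacetylene, a two-carbon alkyne with chlorine on C4 and hydrogen on C3.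

The right side holds a single molecule, a five-membered ring of three nitrogens and two carbons. The hydrogen-bearing C3 ends up on the methyl-bearing N8, and the chlorine-bearing C4 ends up on the acylated N1. N8-N9 drops to a single bond. C3-C4, a triple bond in the alkyne, is a double bond in the ring. The formal charges on N9 and N1 are gone, and the product is drawn neutral.

For both reaction energies the reactant side's energy is taken off the product side's: a difference between the separate, relaxed molecules of the two sides; the class is one in which two molecules become one; energies, geometries and harmonic frequencies alike come from B3LYP-D3(BJ)/def2-SVP, gas phase; free energies are for ideal gases at 298.15 K, each species at 1 atm. In electronic energy the reaction energy is -63.4 kcal/mol, in free energy -47.7 kcal/mol: this step's correction comes to +15.7 kcal/mol. Two molecules end as one, so free motion has turned into vibration: the entropy term alone comes to +12.9 kcal/mol; the remaining +2.8 kcal/mol of the correction comes from zero-point energy and thermal enthalpy. Taking every class together, over 22,021 computed steps in which two molecules become one, none larger than 28 non-hydrogen atoms, the median correction is +18.1 kcal/mol, four in five from +16.1 kcal/mol to +19.7 kcal/mol; where no class is known, add 18.1 kcal/mol to the electronic reaction energy and keep a margin of 2.0 kcal/mol. That margin comes from the classes counted, most of them cycloadditions, and does not hold for every class: many steps that join two molecules add only about 15 kcal/mol. Within the class, over 413 counted steps, the correction has its median at +17.3 kcal/mol; +15.5 kcal/mol to +18.9 kcal/mol holds four of five; this step lies inside that range. To estimate the reaction energy in free energy of a further step of this class, add 17.3 kcal/mol to its electronic reaction energy and allow 1.8 kcal/mol (how far that range reaches from its median); both margins are on the correction between the two kinds of energy, neither on the level's own error. The coarser rule, worked on this step, gives -45.3 kcal/mol where the calculation has -47.7 kcal/mol: 2.4 kcal/mol apart, outside the coarser rule's margin of 2.0 kcal/mol. The class's rule on this step: -63.4 kcal/mol plus 17.3 kcal/mol gives -46.1 kcal/mol, 1.6 kcal/mol from the computed -47.7 kcal/mol, inside the class's margin of 1.8 kcal/mol; of the two the class's rule lands nearer.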